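What can be read off the drawings before any number is asked for? One partner is `[CH2:3]=[O:9]`, whose carbon C3 carries two hydrogens and a double bond to O9. The other is `C=[CH:2][C:1](=[CH2:7])C`. In it C1 bears a methyl group and a double bond to the methylene end C7. Its neighbour C2 carries H2 and a double bond to a further methylene group. The product is `C=[C:2]=[C:1](C)[CH2:7][CH2:3][OH:9]`. C3-C7 forms, O9-H2 forms, and C2-H2 breaks. C7-C1 drops to a single bond, C1-C2 rises to a double bond, and C3-O9 drops to a single bond. C2 then holds two double bonds at once. The reacting atoms make a ring of six atoms at the transition state.

What would one expect from that alone? The forecaster reasoned that H2 sits on a doubly bonded carbon and would be given up reluctantly. It reasoned that building two cumulated double bonds at C2 should cost extra energy, so it expected a barrier above that of an ordinary reaction of this type. The forecaster thought the methyl group on C1 and the reactive carbonyl partner would help, but it reasoned that neither would make up for the poor hydrogen source. Since C3 was thought to be eager and H2 unwilling, the forecaster expected the carbon-carbon bond to change before the hydrogen reached O9. The path should then run through one transition state yet in two stages. The forecaster judged that the transition state would be central, because the two unequal changes should balance.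

Two conventions have to be known before any value means something. On energies: unless something else is named, an energy here is an electronic energy at B3LYP-D3(BJ)/def2-SVP in the gas phase, and a barrier is counted from the complex of the two partners. On bonding: bond orders are Wiberg bond orders in the IAO basis.

Where do the atoms stand at the reactant end of the stretch? The three contacts to look at are those of C3 with C7 and of H2 with its two neighbours: at 1% of the stretch of the path in which the bonds change the electronic energy at B3LYP-D3(BJ)/def2-SVP in the gas phase is 9.6 kcal/mol above the complex of the two partners, with C3-C7 at 2.60 Å (bond order 0.07), O9-H2 at 1.95 Å (0.04), C2-H2 at 1.10 Å (0.89).

The next thing to know is the top of the path and the position of H2 between C2 and O9 there. In the calculation, at 67% of that stretch the energy is 33.4 kcal/mol, with C3-C7 at 1.82 Å (bond order 0.62), O9-H2 at 1.38 Å (0.31), C2-H2 at 1.25 Å (0.57). This is the saddle point itself, as the transition state comes at 67% of the stretch of the path in which the bonds change.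

How high is the climb, then? The path's own level gives a barrier in electronic energy above the complex of the two partners at B3LYP-D3(BJ)/def2-SVP in the gas phase that comes to 33.4 kcal/mol. Re-evaluating the energy on the same geometries yields a barrier in electronic energy above the complex of the two partners at ωB97M-V/def2-TZVP//B3LYP-D3(BJ)/def2-SVP in the gas phase that comes to 38.2 kcal/mol. As to the height, the blind forecast of 42.0 kcal/mol for the barrier in electronic energy above the complex of the two partners at B3LYP-D3(BJ)/def2-SVP in the gas phase came out 8.6 kcal/mol too high.

Which bond has come how far at the top? At the transition state, O9-H2 is less advanced than C3-C7, and at the transition state, C2-H2 and O9-H2 are about equally far along. Does that fix a sequence along the whole path? The blind forecast that C3-C7 would change before O9-H2 along the path has the numbers leaning in its favour: they put C3-C7 ahead, though not by enough on every measure for a firm call. Concerning the place of the saddle point, the forecast that the transition state would be central holds: judged by how far the bond changes have come, the transition state is central. What remains is the shape of the path: the forecast that the path would run in two stages does not hold: along the path the bonds change in one stage.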